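Which number do I quote as the barrier of this step?

Begin with the ring of atoms in which the bonds change, and read it off the reaction as drawn: `C/[N:4]=[N+:6](\C)[N-:2]C.c1coc([C:5]#[CH:7])c1>>C[N:4]1[N:6](C)[N:2](C)[C:5](c2ccco2)=[CH:7]1`. Five atoms make up that ring at the transition state: N4, N6 and N2 from the nitrogen chain, C5 and C7 from the triple bond. Each nitrogen carries a methyl group, C5 carries the furan ring and C7 carries a hydrogen. N4-C7 forms at one end of the ring and N2-C5 forms at the other. N4-N6 drops to a single bond, and C7-C5 drops to a double bond. The step drawn here, read from left to right, is a 1,3-dipolar cycloaddition of an azimine to an alkyne.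

Two things are open. How high does the saddle point stand once we name a kind of energy, and where does the count begin?

What follows is electronic energy at ωB97M-V/def2-TZVP on geometries from B3LYP-D3(BJ)/def2-SVP in the gas phase wherever nothing else is named, with each barrier counted from the separated molecules. The calculation gives the step a barrier of 24.6 kcal/mol in electronic energy above the separated molecules at ωB97M-V/def2-TZVP//B3LYP-D3(BJ)/def2-SVP in the gas phase.

Now walk through the kinds of energy, one at a time. Zero-point energy is the vibrational energy that a molecule keeps even in its lowest state. With that term included, the step carries a barrier of 25.0 kcal/mol in electronic energy with zero-point energy above the separated molecules at ωB97M-V/def2-TZVP//B3LYP-D3(BJ)/def2-SVP in the gas phase. Going from electronic energy to electronic energy with zero-point energy at B3LYP-D3(BJ)/def2-SVP in the gas phase moves the barrier, counted from the separated molecules, by 0.4 kcal/mol, which counts as about the same. Enthalpy is next, and its count comes to a barrier of 24.8 kcal/mol in enthalpy above the separated molecules at ωB97M-V/def2-TZVP//B3LYP-D3(BJ)/def2-SVP in the gas phase. Going from electronic energy to enthalpy at B3LYP-D3(BJ)/def2-SVP in the gas phase moves the barrier, counted from the separated molecules, by 0.2 kcal/mol, which counts as about the same. Free energy brings the next number, a barrier of 37.2 kcal/mol in free energy (harmonic, 1 atm) above the separated molecules at ωB97M-V/def2-TZVP//B3LYP-D3(BJ)/def2-SVP in the gas phase. Going from electronic energy to free energy (harmonic, 1 atm) at B3LYP-D3(BJ)/def2-SVP in the gas phase raises the barrier, counted from the separated molecules, by 12.6 kcal/mol. In the count with low modes after Grimme the step has a barrier of 38.2 kcal/mol in free energy (low modes after Grimme, 1 atm) above the separated molecules at ωB97M-V/def2-TZVP//B3LYP-D3(BJ)/def2-SVP in the gas phase. Going from electronic energy to free energy (low modes after Grimme, 1 atm) at B3LYP-D3(BJ)/def2-SVP in the gas phase raises the barrier, counted from the separated molecules, by 13.6 kcal/mol. The standard state is the last choice to name. The harmonic treatment then yields a barrier of 35.3 kcal/mol in free energy (harmonic, 1 M) above the separated molecules at ωB97M-V/def2-TZVP//B3LYP-D3(BJ)/def2-SVP in the gas phase. The Grimme treatment yields a barrier of 36.3 kcal/mol in free energy (low modes after Grimme, 1 M) above the separated molecules at ωB97M-V/def2-TZVP//B3LYP-D3(BJ)/def2-SVP in the gas phase.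

Now the second question: where does the count begin? With the second zero the step has a barrier of 16.9 kcal/mol in electronic energy above the complex of the two partners at ωB97M-V/def2-TZVP//B3LYP-D3(BJ)/def2-SVP in the gas phase. On this zero, free energy gives a barrier of 19.5 kcal/mol in free energy (harmonic, 1 atm) above the complex of the two partners at ωB97M-V/def2-TZVP//B3LYP-D3(BJ)/def2-SVP in the gas phase. Counted from the complex of the two partners the barrier in electronic energy at B3LYP-D3(BJ)/def2-SVP in the gas phase is 5.6 kcal/mol lower than counted from the separated molecules. Keep basis-set superposition in mind: with a double-zeta basis, partners that sit close use each other's basis functions, so the complex and the saddle point both come out a few kcal/mol too low relative to the separated molecules.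

Where does the step lead? The calculation finds a reaction energy in electronic energy between the minima at the two ends of the path at B3LYP-D3(BJ)/def2-SVP in the gas phase that comes to -47.4 kcal/mol. The step shows a reaction energy in electronic energy between the minima at the two ends of the path at ωB97M-V/def2-TZVP//B3LYP-D3(BJ)/def2-SVP in the gas phase that comes to -48.8 kcal/mol.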